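Exam question: in `CC(C)(C)C1CC[C:4](=[O+:8][O-:7])[CH2:2]C1>>CC(C)(C)[C@@H]1CC[C:4]([O:8][OH:7])=[CH:2]C1`, with H2-O7 to be made and H2-C2 to be broken, what stands on each side of the step, and what changes at the reacting atoms?

As drawn, from left to right, this step is a 1,4-shift of a hydrogen from the syn alkyl group of a carbonyl oxide to its end oxygen.

The answer starts with those two bonds: H2-O7 is new on the product side, and H2-C2 is gone. H2 passes from C2 to O7. The reactant is a six-membered carbon ring with a tert-butyl group on the ring carbon opposite C4. C4 is a ring carbon with no hydrogen, doubly bonded to O8, which bears a formal positive charge. O8 carries O7, the end oxygen, with a formal negative charge. The two ring neighbours of C4 are C2 and a further methylene carbon. C2 is a ring methylene carbon holding H2 and one other hydrogen. The product is a neutral molecule with a hydroperoxy group on C4, the chain running from C4 through O8 and O7 to H2, and both formal charges are gone. C2-C4 rises to a double bond, and C4-O8 drops to a single bond. The product ring is a cyclohexene, and C2 there holds one hydrogen.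

One set of geometries, optimised at B3LYP-D3(BJ)/def2-SVP, serves both levels; the energies are electronic, in the gas phase; a reaction energy is the difference between the reactant and the product, each at its lowest located minimum. The reaction energy of this step is -22.7 kcal/mol at M06-2X/def2-TZVP, -20.9 kcal/mol at ωB97M-V/def2-TZVP; the shift is +1.8 kcal/mol. Over 63 counted steps of this class, the median shift is +1.7 kcal/mol and eight of ten fall between +1.3 kcal/mol and +2.2 kcal/mol; this step, not one of those counted, lies inside that span. Given a further step of the class, its reaction energy at M06-2X/def2-TZVP plus 1.7 kcal/mol stands for the one at ωB97M-V/def2-TZVP, give or take 0.5 kcal/mol, that span's farthest reach from its median; that margin is on the change of level alone. On this step: -22.7 kcal/mol plus 1.7 kcal/mol gives -21.0 kcal/mol; the value computed at ωB97M-V/def2-TZVP is -20.9 kcal/mol; the difference, 0.1 kcal/mol, is inside the margin; without the median shift the two values lie 1.8 kcal/mol apart.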